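`NC[CH:4]=[CH2:6].[OH:9][CH2:3][CH3:5]`

How far is the barrier of this step corrected, and what margin do I keep on a further step of the same class?

Start with the ring of six reacting atoms in which the bonds change at the saddle point, H9, O9, C3, C5, C4 and C6, and with the reaction as drawn: `NC[CH:4]=[CH2:6].[OH:9][CH2:3][CH3:5]>>[O:9]=[CH2:3].NC[CH:4]([CH3:6])[CH3:5]`.

The steps of one class all share one pattern of changing bonds between the same elements; in this step a carbon-carbon bond forms, a carbon-hydrogen bond forms, a carbon-carbon bond breaks, a hydrogen-oxygen bond breaks, a carbon-oxygen single bond becomes a double bond and a carbon-carbon double bond becomes a single bond; the members are steps that start from two molecules, taken from a public data set and computed anew.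

Membership goes by the changing bonds and by which of them share an atom, not by what else the molecules bear; the largest member has 10 non-hydrogen atoms.

Now take the two molecules in turn. The first, `NC[CH:4]=[CH2:6]`, has a double bond between C4 and C6: C4 bears one hydrogen and the aminomethyl group, and C6 is a methylene end. The second, `[OH:9][CH2:3][CH3:5]`, is ethanol: O9 bears H9 and is bonded to C3, a methylene carbon that also bears the methyl carbon C5. Two exchanges happen in this one step. The bond O9-H9 breaks and H9-C6 forms, which hands the hydroxyl hydrogen to the methylene end of the alkene. The bond C3-C5 breaks and C5-C4 forms, which hands the methyl group to the inner alkene carbon. C3-O9 rises to a double bond, and C4-C6 drops to a single bond. The products are formaldehyde, `[CH2:3]=[O:9]`, and `[CH3:6][CH:4]([CH3:5])CN`, whose C4 now bears two methyl groups, C5 and C6, with the former H9 on C6.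

Both barriers count from the separated molecules, at B3LYP-D3(BJ)/def2-SVP in the gas phase, with geometries and harmonic frequencies of that level; in this class two molecules meet at the saddle point.

Vibrations keep half a quantum each even at absolute zero: the zero-point energy; its change on the way to the saddle point goes into the barrier.

In electronic energy the barrier is 74.2 kcal/mol, with zero-point energy 72.1 kcal/mol: this step's correction comes to -2.1 kcal/mol.

Counted over 67 of the class's steps, the correction has a median of -2.2 kcal/mol; the middle four fifths reach from -3.3 kcal/mol to -1.3 kcal/mol; the step told here lies inside that range.

With only the electronic barrier of a further step in hand: take off 2.2 kcal/mol, keep 1.1 kcal/mol as margin; at least four of five counted steps lay inside.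

On this step the rule predicts 72.0 kcal/mol, the calculation finds 72.1 kcal/mol, 0.1 kcal/mol away, inside the margin. This step's electronic barrier is better taken from ωB97M-V/def2-TZVP, which on the same geometries gives 85.5 kcal/mol.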